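`C[C@@H:4]1[C:5](=O)[CH:9]=[C:6]1c1cccnc1>>C/[CH:4]=[C:6](\c1cccnc1)[CH:9]=[C:5]=O`

`CC(C)(C)O[C:6]1=[CH:9][C:5](=O)[C@H:4]1C>>CC(C)(C)O/[C:6](=[CH:4]\C)[CH:9]=[C:5]=O`

Taken from left to right as drawn, the one reaction is an electrocyclic ring opening of a cyclobutenone to a vinylketene and so is the other.

The single change between the two structures is the group on C6: the 3-pyridyl member carries a 3-pyridyl ring there, and the tert-butoxy member carries a tert-butoxy group joined through its oxygen. Each left-hand side is a cyclobutenone, a four-membered carbon ring that holds a ketone and one carbon-carbon double bond. In this ring, C4 bears a methyl group and a hydrogen, C5 is the carbonyl carbon, and C9 is double-bonded to C6. Each right-hand side is an open chain, a vinylketene, with C4 at one end and the ketene oxygen on C5 at the other. The same bonds change in both reactions. C5-C4 breaks, and the ring is gone. C6-C4 rises to a double bond. C9-C6 drops to a single bond. C5-C9 rises to a double bond, which completes the ketene unit. On both sides, the changed group stands on an atom whose bonds change: C6 is joined to C4 and C9, and C9 separates it from C5.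

Reaction energies are ranked with their signs, the more negative being the lower, and not ranked at 1.0 kcal/mol or less apart; either member's reaction energy is a difference between the reactant and the product, each at its lowest located minimum: right-hand side less left-hand side; what is compared throughout is the electronic reaction energy at B3LYP-D3(BJ)/def2-SVP; the structures of reactants and products were optimised once, in the gas phase, and both media use them.

The 3-pyridyl member has a reaction energy of 0.2 kcal/mol in the gas phase, the tert-butoxy member one of 5.2 kcal/mol; the two differ by 5.0 kcal/mol, with the 3-pyridyl member the lower.

In a conductor-like polarizable continuum model of toluene the 3-pyridyl member shows a reaction energy of 1.5 kcal/mol, the tert-butoxy member one of 7.0 kcal/mol: a difference of 5.5 kcal/mol, and the 3-pyridyl member lies lower.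

The tert-butoxy member's reaction energy less the 3-pyridyl member's equals the energy of an exchange on paper, in which the tert-butoxy member's reaction runs forwards and the 3-pyridyl member's backwards.

The step from the gas phase to the conductor-like model of toluene changes the reaction energy of the 3-pyridyl member by +1.3 kcal/mol and that of the tert-butoxy member by +1.8 kcal/mol; the difference between the two changes by 0.5 kcal/mol, from +5.0 kcal/mol to +5.5 kcal/mol.

For this class the count runs over 275 pairs, which draw on 256 reactions: one reaction energy shifts by 1.0 kcal/mol and a pair's difference by 0.3 kcal/mol (median sizes); in eight pairs out of ten the difference changes by 0.5 kcal/mol at most; a lower member is named in the gas phase in 198 pairs; in the conductor-like model of toluene that member stays lower in 188, gives way in none, and the call is too close in 10; this pair was itself counted.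

If the pair is a new one of this class, carry the difference in the gas phase over unchanged; eight times out of ten the difference in the conductor-like model of toluene lies within 0.5 kcal/mol of that; the lower member stays the lower in 188 of 198 pairs that can be ranked; the 0.3 kcal/mol of a difference compares with 1.0 kcal/mol for a reaction energy on its own: at least double; agreement between the two settings is counted; the accuracy of the continuum model is a separate matter.

Carried over unchanged, this pair's difference would be off by 0.5 kcal/mol, within the 0.5 kcal/mol allowed; the 3-pyridyl member stays the lower member, in the gas phase and in the conductor-like model of toluene.

How often such an estimate holds was counted on some computed cases of the class; for further cases it may hold less often.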